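In `O=[C:4]1[CH:9]=[C:1](c2ccncc2)[C@H:5]1F>>O=[C:4]=[CH:9]/[C:1](c1ccncc1)=[CH:5]/F`, a fluorine atom and a hydrogen sit on C5, a carbonyl oxygen sits on C4, a hydrogen sits on C9, and a pyridine ring sits on C1, joined through the ring carbon opposite its nitrogen. As drawn, from left to right, this step is an electrocyclic ring opening of a cyclobutenone to a vinylketene. The reactant holds a four-membered carbocycle that runs from C4 through C9, C1 and C5 and back to C4. Within that ring, C4 is the carbonyl carbon, C9 and C1 share the carbon-carbon double bond, and C5 is the one saturated ring carbon. C5 is also the one stereocentre of the reactant, and it is bonded to both C1 and C4. The carbonyl carbon is therefore joined directly to the fluorine-bearing carbon. The pyridine ring stands on the alkene carbon that is bonded to C5; its own atoms carry no labels, and none of its bonds changes in the step. C4-C5 breaks, and the four-membered ring opens. C4-C9 rises to a double bond. C1-C5 rises to a double bond. C9-C1 drops to a single bond. The product is an open chain in which C4 now bears two double bonds, one to the oxygen and one to C9, as a ketene carbon. C5 now bears the fluorine, its hydrogen and a double bond to C1, and it is a stereocentre no longer. As drawn, the fluorine and C9 stand trans across C1-C5, which places the fluorine cis to the pyridine ring. Counted from the reactant at its lowest located minimum: electronic energies, gas phase, geometries from B3LYP-D3(BJ)/def2-SVP throughout. At B3LYP-D3(BJ)/def2-SVP this step's barrier is 22.1 kcal/mol, at B3LYP-D3(BJ)/def2-TZVP 21.6 kcal/mol: a move by -0.5 kcal/mol. That move has a median of -1.3 kcal/mol in its class (578 steps computed alike) and runs from -2.1 kcal/mol to -0.7 kcal/mol in eight of ten: this step lies over the upper end of that span. Add the class's median to a barrier at B3LYP-D3(BJ)/def2-SVP: in eight of ten or more of these steps the sum lay within 0.8 kcal/mol of the barrier at B3LYP-D3(BJ)/def2-TZVP; on a next step of the class allow for as much. This step's own sum, 20.8 kcal/mol, misses its barrier at B3LYP-D3(BJ)/def2-TZVP by 0.8 kcal/mol: within the allowance.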